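As drawn, the nitrone `CC[N+:4](=[CH2:5])[O-:3]` has two hydrogens on C5, an ethyl group on N4 and a formal negative charge on O3, with the formal positive charge on N4. The alkyne `c1cc(C[C:6]#[CH:7])co1` has one hydrogen on its terminal carbon C7, while C6 bears a methylene group that links it to a furan ring. C5 and O3 are the two ends that add across the C6-C7 triple bond, and the fork lies in which end meets which alkyne carbon.

On the substituted carbon at carbon path, `CC[N+:4](=[CH2:5])[O-:3].c1cc(C[C:6]#[CH:7])co1>>CC[N:4]1[CH2:5][C:6](Cc2ccoc2)=[CH:7][O:3]1`, C5-C6 forms and O3-C7 forms. The product `CC[N:4]1[CH2:5][C:6](Cc2ccoc2)=[CH:7][O:3]1` has the furanylmethyl group on the ring carbon bonded to C5, and the hydrogen-bearing C7 is bonded to O3. On the substituted carbon at oxygen path, `CC[N+:4](=[CH2:5])[O-:3].c1cc(C[C:6]#[CH:7])co1>>CC[N:4]1[CH2:5][CH:7]=[C:6](Cc2ccoc2)[O:3]1`, C5-C7 forms and O3-C6 forms. In the product `CC[N:4]1[CH2:5][CH:7]=[C:6](Cc2ccoc2)[O:3]1` the carbon with the furanylmethyl group is bonded to O3. Each product holds a five-membered ring with N4 and O3 adjacent, and on both paths C5-N4 drops to a single bond and C6-C7 drops to a double bond.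

From the structures alone, a forecaster weighed these two orientations. The forecaster judged that the furanylmethyl group would have no conjugation into the triple bond. The forecaster mistook C5 for the more nucleophilic end of the nitrone, which is in fact the oxygen. It thought that the alkyne orbital lobe would be larger at C7 and that no substituent would stand in the way there. On that basis the forecaster argued that bonding C5 to C6 would mismatch the orbital lobes. The forecaster expected that the substituted carbon at oxygen path would have the lower barrier. The forecaster reasoned that the penalty at C6 should stay limited because C5 carries no substituent, and it guessed a definite size for the gap.

Unless the sentence names something else, read every energy as electronic energy at ωB97M-V/def2-TZVP on geometries from B3LYP-D3(BJ)/def2-SVP in the gas phase and every barrier as measured from the separated molecules. On the ordering of the two paths, the blind forecast that the substituted carbon at oxygen path would have the lower barrier holds: the barrier in electronic energy above the separated molecules at ωB97M-V/def2-TZVP//B3LYP-D3(BJ)/def2-SVP in the gas phase on the substituted carbon at oxygen path, 11.3 kcal/mol, is lower than that on the substituted carbon at carbon path, 13.7 kcal/mol. The blind forecast of 2.5 kcal/mol for the gap by which the substituted carbon at oxygen path would lie below the other, both barriers taken in electronic energy above the separated molecules at ωB97M-V/def2-TZVP//B3LYP-D3(BJ)/def2-SVP in the gas phase, came out 0.1 kcal/mol too large, which counts as a hit. Set side by side in the calculation, the substituted carbon at oxygen path is favoured over the substituted carbon at carbon path, of the paths computed, and the barrier in electronic energy above the separated molecules at ωB97M-V/def2-TZVP//B3LYP-D3(BJ)/def2-SVP in the gas phase of the substituted carbon at carbon path lies 2.4 kcal/mol above that of the substituted carbon at oxygen path.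

What do the two transition states share? At each of them the reacting atoms form a ring of five atoms. The charges are IAO charges and the bond orders are of Wiberg's kind, in the IAO basis, at B3LYP-D3(BJ)/def2-SVP. The transition state is early in both paths, and the two paths are about the same in the mean share of their change in bond order that the two forming bonds have made and the charge on C5, all at the transition state.

The differences lie elsewhere. One contrast concerns the pairing of the two new bonds: the synchronicity at the transition state of the substituted carbon at oxygen path, 0.85, is smaller than that at the transition state of the substituted carbon at carbon path, 0.92. A second sits on the nitrone oxygen: the charge on O3 at the transition state of the substituted carbon at oxygen path, -0.46 e, is more negative than that at the transition state of the substituted carbon at carbon path, -0.43 e. The two alkyne carbons offer a third contrast, and there the optimised structures carry -0.08 e on C6 at the transition state of the substituted carbon at carbon path and -0.17 e on C7. The corresponding atoms on the other path carry -0.28 e on C7 at the transition state of the substituted carbon at oxygen path and 0.03 e on C6.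

The two products can be compared as well: the reaction energy in electronic energy between the separate, relaxed molecules of the two sides at ωB97M-V/def2-TZVP//B3LYP-D3(BJ)/def2-SVP in the gas phase on the substituted carbon at carbon path, -50.2 kcal/mol, is higher than that on the substituted carbon at oxygen path, -52.4 kcal/mol. A final comparison returns to the barriers: the barrier in electronic energy above the separated molecules at B3LYP-D3(BJ)/def2-SVP in the gas phase on the substituted carbon at carbon path, 8.1 kcal/mol, is higher than that on the substituted carbon at oxygen path, 5.8 kcal/mol.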